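The bonds that have to be broken and made in this step are read from the labelled reaction `COC(=O)c1ccc([C:3]2=[C:6](C#N)[C@H:2]3O[C@@H:4]2[CH:7]=[CH:5]3)cc1>>COC(=O)c1ccc([C:3]#[C:6]C#N)cc1.o1[cH:2][cH:5][cH:7][cH:4]1`. The step drawn here, read from left to right, is a retro-Diels-Alder loss of an alkyne from a 7-oxanorbornadiene to a furan. Two bonds break, C2-C6 and C4-C3, and no pair of atoms that stands apart in the reactant is bonded in the products. The reactant is a bicycle: a six-membered carbon ring runs through C2, C6, C3, C4, C7 and C5, and one oxygen atom bridges C2 and C4. In that ring, C3-C6 and C5-C7 are drawn as double bonds. C2 and C4 are saturated carbons, each with one hydrogen, and C3 and C6 are alkene carbons, which makes each breaking bond a link from a saturated carbon to an alkene carbon. C5 and C7 also carry one hydrogen each. C3 bears a benzene ring with a methyl ester group at its para position, and C6 bears a cyano group. The two breaks open the six-membered ring at two places and divide it into the pair C3 and C6 and the chain C2, C5, C7 and C4. One product is the alkyne, in which C3-C6 rises to a triple bond. The other product is furan, a five-membered ring of the former bridging oxygen with C2, C5, C7 and C4. In furan, C2-C5 and C7-C4 each rise to a double bond, and C5-C7 drops to a single bond. C2 and C4 are stereocentres as drawn in the reactant, and in furan neither is one. Both levels are run on one set of geometries, from B3LYP-D3(BJ)/def2-SVP; electronic energies in the gas phase are used throughout; by reaction energy is meant the difference between the separate, relaxed molecules of the two sides. At B3LYP/def2-SVP this step's reaction energy is 4.4 kcal/mol; at B3LYP-D3(BJ)/def2-SVP it is 13.8 kcal/mol, a shift of +9.4 kcal/mol. For this class (242 counted steps), the median shift is +7.0 kcal/mol and eight of ten fall between +5.5 kcal/mol and +10.2 kcal/mol; this step is among those counted and lies inside that span. For a further step of this class, add 7.0 kcal/mol to its reaction energy at B3LYP/def2-SVP to estimate the one at B3LYP-D3(BJ)/def2-SVP, allowing 3.2 kcal/mol (how far the span above reaches from its median); what the margin covers is the shift's spread among the counted steps, not the error of either level. This step by the rule: 4.4 kcal/mol plus 7.0 kcal/mol comes to 11.4 kcal/mol, where B3LYP-D3(BJ)/def2-SVP gives 13.8 kcal/mol, a gap of 2.4 kcal/mol, inside the margin.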